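Given only `O=[c:3]1[o:9][n:7][c:8](-[c:6]2cccc(C3CCC3)c2)[o:5]1>>O=[C:3]=[O:9].c1cc(C2CCC2)c[c:6]([N:7]=[C:8]=[O:5])c1`, the forecaster thought the ring would come apart in a single event. The step drawn here, read from left to right, is a loss of carbon dioxide from a dioxazolone to an isocyanate (the Lossen type).

What can be read off the drawing alone? The five-membered ring holds C3, O9, N7, C8 and O5, and C6 of the aryl ring is bonded to C8. C3 carries the exocyclic oxygen. As drawn, N7-O9, C3-O5 and C6-C8 break, and C6-N7 forms. C3 and O9 leave as carbon dioxide.

What would the height of the climb depend on? The forecaster reasoned that the migrating aryl group would ease the electron deficiency on N7 through its pi system. It reasoned that this should keep the barrier beneath the cost of a stepwise homolysis. It argued that a real barrier should remain, since the rigid ring would have to distort and the nitrogen-oxygen bond would have to be largely broken before the new bond gave anything back. The forecaster assumed that the release of a fragment would help the free energy a little.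

And what would the saddle point look like? The forecaster pictured C3-O5 as clearly stretched but still present, and it pictured C6-C8 as only beginning to lengthen. It concluded that the bond-making part would lag and that the structure would lie roughly midway between the cyclic reactant and the separated products.

Each of these claims needs its own number, and a number needs its terms. What follows is free energy (low modes after Grimme, 1 atm) at M06-2X/def2-TZVP on geometries from B3LYP-D3(BJ)/def2-SVP in the gas phase wherever nothing else is named, with each barrier counted from the minimum at the reactant end of the path.

What, then, is the height? The calculation arrives at a barrier in free energy (low modes after Grimme, 1 atm) above the minimum at the reactant end of the path at M06-2X/def2-TZVP//B3LYP-D3(BJ)/def2-SVP in the gas phase that comes to 45.6 kcal/mol. The blind forecast of 31.0 kcal/mol for the barrier in free energy (low modes after Grimme, 1 atm) above the minimum at the reactant end of the path at M06-2X/def2-TZVP//B3LYP-D3(BJ)/def2-SVP in the gas phase came out 14.6 kcal/mol too low. And the other end of the path? The step as a whole carries a -46.5 kcal/mol reaction energy in free energy (low modes after Grimme, 1 atm) between the minima at the two ends of the path at M06-2X/def2-TZVP//B3LYP-D3(BJ)/def2-SVP in the gas phase.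

Now the geometry. Which distance tells whether the aryl carbon has left its old neighbour? The optimised reactant has C6-C8 at 1.46 Å at the reactant end of the path, and the saddle point has C6-C8 at 1.53 Å at the transition state. The forecast of 1.68 Å for C6-C8 came out 0.15 Å too long, which counts as a hit.

Where does the ring oxygen O5 stand relative to C3? The optimised structures give C3-O5 at 1.38 Å at the reactant end of the path and C3-O5 at 2.09 Å at the transition state. For this ring bond, the forecast of 1.72 Å for C3-O5 came out 0.37 Å too short.

The bonds at nitrogen still have to be measured. The ring link to oxygen appears as N7-O9 at 1.41 Å at the reactant end of the path and N7-O9 at 1.95 Å at the transition state. The new link to the aryl carbon stands at C6-N7 at 2.14 Å, and the isocyanate has C6-N7 at 1.40 Å at the product end of the path.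

Distances leave open how much bonding survives, and that calls for a measure. By bond order is meant the Wiberg bond order in the IAO basis, by charge the IAO charge, at B3LYP-D3(BJ)/def2-SVP. The bond order of C3-O5 at the transition state, 0.22, is smaller than that of N7-O9, 0.34. The bond order of N7-O9 at the transition state, 0.34, is smaller than that of C6-C8, 0.84. Two further carbon-oxygen links show a bond order of 1.49 for C8-O5 at the transition state and a bond order of 1.66 for O9-C3.

What does the ring oxygen O5 carry meanwhile? The calculation has O5 with a charge of -0.30 e at the reactant end of the path and O5 with a charge of -0.46 e at the transition state.

Where, finally, does each bond stand between its two ends? C3-O5 has made 78% of its change in bond order, and N7-O9 has made 66% of its change in bond order. C6-C8 has made 21% of its change in bond order, while C6-N7 has made 16% of its change in bond order. On average the four forming and breaking bonds stand at 45% of their change in bond order. The blind forecast that the transition state would be central holds: this is a central transition state.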